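What is the barrier of the step `[O-:3][C@](C(C)(O/N=C(\c1csc(N)n1)C(=O)N[C@H]1C(C)(C)N(C1=O)OS(=O)(O)=O)C)(OCC(F)(F)F)[NH+:10]1CCCC1.c1cc[nH:9][c:2](=[O:8])c1>>O=C(N[C@H]1C(C)(N(OS(=O)(O)=O)C1=O)C)/C(=N/OC([C@](OCC(F)(F)F)([OH:3])[N:10]1CCCC1)(C)C)c1nc(sc1)N.c1c[n:9][c:2](cc1)[OH:8]`, and how long are H10-O8 and N9-H9 at its transition state?

The forecaster could see the structures, the bonds that change, the level of theory, the medium and the question; it could see no number of the calculation. The drawing of the reactants gives the following. One carbon of the substrate bears a negative O3, a protonated N10 and the trifluoroethoxy group. N10 is a member of a five-membered ring and carries H10. In the pyridone, N9 carries H9 and C2 carries O8. Two bonds form, O3-H9 and H10-O8, and two bonds break, N10-H10 and N9-H9. In the products O3 carries the former H9, O8 carries the former H10, and neither N10 nor N9 bears a hydrogen. In kind, the step is a proton relay by way of 2-pyridone that turns a zwitterionic tetrahedral adduct into the neutral form.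

The forecaster reasoned that the separated charges would be strongly destabilised in the gas phase. It reasoned that the oxyanion O3 would be a far stronger base than the deprotonated pyridone nitrogen, and that the ammonium on N10 would be a good acid. The forecaster concluded that neutralising the charges would give a large driving force. It expected the cost of turning the pyridone into its hydroxypyridine tautomer to offset this only slightly. The forecaster pictured the two molecules held in a cyclic array that would need no large reorganisation. The forecaster judged the height of the barrier from these points. The forecaster expected the motion of H9 from N9 to O3 to be the more strongly driven one, so N9-H9 should be clearly stretched at the transition state. It expected H10 to stay bound mainly to N10. It assumed that H10-O8 would be a close contact and not a formed bond at the saddle point.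

The source of coordinates and energies is OrbMol v2, which is a neural network potential. Gas-phase free energy (1 atm, 298 K, low modes treated after Grimme) is meant, measured from the minimum on the reactant side; at the reactant end the molecules form a single complex. For this step the calculation gives a barrier of 2.6 kcal/mol. The blind forecast of 3.0 kcal/mol for the barrier lies 0.4 kcal/mol over the calculated value. Beside it stands a reaction energy of -0.3 kcal/mol, from the first minimum to the last, where the products remain together as one complex. At this level, and between these two complexes, the driving force is smaller than the forecaster expected. A single arrangement and conformer of the partners was followed, and a lower one may exist.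

Now the bonds. The bond orders are Wiberg values, taken from GFN2-xTB. Around H9, the saddle point has O3-H9 with a bond order of 0.53 in the transition state and N9-H9 with a bond order of 0.33. Around H10, the same structure has N10-H10 with a bond order of 0.68 and H10-O8 with a bond order of 0.20. In the pyridone part it has O8-C2 with a bond order of 1.38.

The lengths come next. At O3, the optimised structures show O3-H9 at 0.99 Å at the product end of the path and O3-H9 measuring 1.13 Å at the saddle. At N10, they show N10-H10 measuring 1.04 Å at the path's start and N10-H10 measuring 1.11 Å at the saddle. At O8, they show H10-O8 measuring 1.00 Å at the path's end and H10-O8 measuring 1.48 Å at the transition state. The guess of 1.45 Å for H10-O8 is 0.03 Å shorter than the calculated value. At N9, they show N9-H9 measuring 1.05 Å at the reactant end of the path and N9-H9 measuring 1.38 Å at the transition state. The guess of 1.20 Å for N9-H9 is 0.18 Å shorter than the calculated value. The potential was fitted to ωB97M-V with def2-TZVPD. The energy of the saddle point was lowered by three tenths of a kcal/mol, to match DFT on similar steps.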